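What happens to the atoms when this pyrone meets this alkene, and how high is the climb?

Good question, so let us start from the drawing: `O=c1o[cH:3][cH:4][cH:5][cH:2]1.CC(=O)N[CH:7]=[CH2:6]>>CC(=O)N[C@@H:7]1[C@@H:3]2OC(=O)[C@@H:2]([CH:5]=[CH:4]2)[CH2:6]1`. In the ring of `O=c1[cH:2][cH:5][cH:4][cH:3]o1`, C2 sits next to the carbonyl carbon and C3 is attached to the ring oxygen, with C5 and C4 linking the two. In `[CH2:6]=[CH:7]NC(C)=O`, C7 carries the nitrogen of the acetyl amide group, and C6 is the bare methylene end. Two bonds form, C2-C6 and C3-C7. As drawn, C6-C7, C2-C5 and C4-C3 each drop to a single bond, and C5-C4 rises to a double bond.

The step drawn here, read from left to right, is a Diels-Alder reaction of a 2-pyrone with an alkene.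

The forecaster reasoned that the pyrone ring would be the electron-poor partner. The forecaster reasoned that the amide nitrogen would push density onto C6, and that C7 would carry the developing positive charge. It expected C2-C6 to change earlier than C3-C7 along the path, since C6 would be the nucleophilic end. The forecaster judged that the charge transfer would stay moderate, so it expected a path in one stage. The forecaster argued that the loss of the ring's aromatic character and the donor strength of the nitrogen would pull in opposite directions, so it expected a central transition state. For the barrier, it reasoned that the aromatic stabilisation given up would raise the cost, and that the donor-acceptor match would lower it.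

Now to the calculation. The setting, unless another is named: electronic energy, B3LYP-D3(BJ)/def2-SVP, the gas phase, with a barrier measured from the complex of the two partners. Charges are IAO charges and bond orders are Wiberg bond orders in the IAO basis.

Look at the pairs C2-C6 and C3-C7: once 4% of the stretch of the path in which the bonds change lies behind, the electronic energy at B3LYP-D3(BJ)/def2-SVP in the gas phase has come to 13.6 kcal/mol above the complex of the two partners; C2-C6 measures 2.58 Å (bond order 0.07), C3-C7 measures 2.66 Å (0.05).

Where does the transition state lie? The transition state is reached at 50% of the stretch of the path in which the bonds change. Look at the same two pairs of atoms there: once 50% of the stretch of the path in which the bonds change lies behind, the electronic energy at B3LYP-D3(BJ)/def2-SVP in the gas phase has come to 28.8 kcal/mol above the complex of the two partners; C2-C6 measures 2.10 Å (bond order 0.47), C3-C7 measures 2.23 Å (0.37).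

In the calculation the climb comes out as a 30.5 kcal/mol barrier in electronic energy above the complex of the two partners at ωB97M-V/def2-TZVP//B3LYP-D3(BJ)/def2-SVP in the gas phase. Beside it stands a 28.8 kcal/mol barrier in electronic energy above the complex of the two partners at B3LYP-D3(BJ)/def2-SVP in the gas phase. The blind forecast of 20.0 kcal/mol for the barrier in electronic energy above the complex of the two partners at B3LYP-D3(BJ)/def2-SVP in the gas phase was 8.8 kcal/mol too low.

As for where that saddle point stands, the blind forecast that the transition state would be central holds: at the transition state the two forming bonds stand, on average, at 43% of their change in bond order; under 40% counts as early and over 60% as late, so it is central; the per cent of the stretch measures something else, the place on the way.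

Do C2-C6 and C3-C7 change together or one after the other? The blind forecast that C2-C6 would change before C3-C7 along the path has the numbers leaning in its favour: they put C2-C6 ahead, though not by enough on every measure for a firm call. Along the path, C2-C6 has made half of its change by 51% of the stretch of the path in which the bonds change, and C3-C7 has made half of its change by 57% of that stretch.

The blind forecast that the path would run in one stage holds: the path has a single stage.

From the point at 50% of the stretch of the path in which the bonds change, the energy has 39.5 kcal/mol yet to fall to the minimum at the product end of the path. The calculation gives a reaction energy that comes to -10.7 kcal/mol in electronic energy between the minima at the two ends of the path at B3LYP-D3(BJ)/def2-SVP in the gas phase. B3LYP-D3(BJ)/def2-SVP puts this step's reaction energy too high: on the same geometries ωB97M-V/def2-TZVP gives -18.6 kcal/mol.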